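The problem as it is set: the four-membered ring of `C[C@@H]1C(O)=N[C@@]1(C)O` opens to the chain `C/C=C(O)\N=C(\C)O`, written with labels as `C[C@@:5]1(O)[N:7]=[C:3](O)[C@H:6]1C>>C/[C:5](O)=[N:7]/[C:3](O)=[CH:6]\C`. What barrier does the calculation give for this step, and what reaction energy? On the convention of the answer: unless something else is named, an energy here is an electronic energy at B3LYP-D3/TZVP in the gas phase, and a barrier is counted from the reactant as the data set optimised it on its own. The energies are the RGD1 data set's own, at B3LYP-D3/TZVP; the set assigned the saddle point to this reaction with a trained classifier and reports no path followed from it at a DFT level; bond orders and charges are ours, at B3LYP-D3(BJ)/def2-SVP on the data set's geometries. The data set lists this step in the opposite direction: the side told here as the reactant is the one that it lists as the product, and the barrier told here is counted from the data set's own energies of the saddle point and of that side.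

The solution begins with the drawn structures. The ring of the reactant has four members: C5, N7, C3 and C6. C5 bears a methyl group and a hydroxyl group, C3 bears a hydroxyl group, and C6 bears a hydrogen and a methyl group. In the reactant the one double bond of the ring lies between N7 and C3. In the product the ring is gone and the four atoms stand in a chain, with C5 at one terminus and C6 at the other. Between the two pictures C5-C6 breaks. C3-C6 rises to a double bond, C3-N7 drops to a single bond, and C5-N7 rises to a double bond. All four reacting atoms belong to the ring itself, so the transition state is a ring of four atoms, and the questions to settle are how high it stands and how much of the breaking bond remains in it.

On the height, the forecaster reasoned from the all-carbon analogue of this ring opening. It reasoned that the hydroxyl group on C5 would act as a lone-pair donor at a breaking carbon and should bring the barrier down. The methyl groups were expected to ease the opening somewhat as well. The forecaster argued that a nitrogen in the ring should also make the opening easier than in the carbon analogue. For this case the calculation gives a barrier in electronic energy at B3LYP-D3/TZVP in the gas phase (above the reactant as the data set optimised it on its own) that comes to 40.8 kcal/mol. On the height of the barrier: the blind forecast of 25.0 kcal/mol for the barrier in electronic energy at B3LYP-D3/TZVP in the gas phase (above the reactant as the data set optimised it on its own) lies 15.8 kcal/mol under the calculated value.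

The energy balance of the two sides is the second quantity asked for. The calculation gives a reaction energy in electronic energy at B3LYP-D3/TZVP in the gas phase (between the molecules of the two sides, each as the data set optimised it on its own) that comes to -2.6 kcal/mol. For the way back, from chain to ring, it gives a 43.4 kcal/mol reverse barrier in electronic energy at B3LYP-D3/TZVP in the gas phase (above the product as the data set optimised it on its own).

There remains the geometry of the saddle point. The forecaster pictured the breaking bond as stretched beyond a normal single bond, with the two termini expected to stay strongly coupled. It thought that the donor on C5 should make the transition state come somewhat early, and that the separation should therefore stay on the short side. The saddle point has C5-C6 measuring 2.25 Å at the transition state. On this distance: the forecast of 2.15 Å for C5-C6 is 0.10 Å shorter than the calculated value and counts as a hit.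

A length alone does not say how the electrons are distributed over the four atoms, and for that the bond orders and charges are consulted; by bond order is meant the Wiberg bond order in the IAO basis, by charge the IAO charge, at B3LYP-D3(BJ)/def2-SVP on the data set's geometries. The breaking bond retains a C5-C6 bond order of 0.42 at the transition state, and C5-C6 has made 58% of its change in bond order. On the position of the saddle point between the two sides: the transition state is central. The three other bonds of the ring can be set beside one another in the same picture, which shows a C3-C6 bond order of 1.27 at the transition state, a C3-N7 bond order of 1.42 and a C5-N7 bond order of 1.26. The two carbons of the breaking bond carry opposite signs of charge there: the calculation assigns a charge of 0.39 e on C5 and a charge of -0.28 e on C6. What is shown is one picture at the saddle point, set between those of ring and chain.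

Answer: a barrier of 40.8 kcal/mol in electronic energy at B3LYP-D3/TZVP in the gas phase (above the reactant as the data set optimised it on its own); a reaction energy of -2.6 kcal/mol in electronic energy at B3LYP-D3/TZVP in the gas phase (between the molecules of the two sides, each as the data set optimised it on its own).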